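`CC(C)(C)[N:1]=[N+:8]=[N-:6].C[C:3]#[C:9]Br>>CC(C)(C)[n:1]1[n:8][n:6][c:9](Br)[c:3]1C`

`C[Si](C)(C)C[N:1]=[N+:8]=[N-:6].C[C:3]#[C:9]Br>>C[Si](C)(C)C[n:1]1[n:8][n:6][c:9](Br)[c:3]1C`

Read from left to right, both reactions drawn here are of one class: each is a 1,3-dipolar cycloaddition of an azide to an alkyne.

The single change between the two structures is the group on N1 of the azide: a tert-butyl group in the tert-butyl member, a (trimethylsilyl)methyl group in the (trimethylsilyl)methyl member. This group stands directly on N1, an atom that gains a bond. In the tert-butyl member, N1 is joined to a carbon bearing three methyl groups; in the (trimethylsilyl)methyl member, N1 is joined to a methylene carbon, and that carbon bears a silicon atom with three methyl groups. The rest of each azide is the chain N1, N8, N6, drawn with a formal positive charge on N8 and a formal negative charge on N6. The partner is one alkyne in both members: C3 and C9 are joined by a triple bond, C3 carries a methyl group, and C9 carries a bromine atom. In both reactions two bonds form, N1-C3 and N6-C9, and no bond breaks as drawn. Each product is a triazole, whose ring of five atoms runs N1, N8, N6, C9, C3. N1 keeps the varied group, C3 its methyl group and C9 its bromine atom.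

The zero of both barriers is the separated molecules; every barrier below is an electronic energy at B3LYP-D3(BJ)/def2-SVP; each structure is the one optimised in the gas phase, and the solvent model is laid on it by a single point; no lower barrier is named where the two lie within 1.0 kcal/mol. In the gas phase the barrier is 17.6 kcal/mol for the tert-butyl member and 15.2 kcal/mol for the (trimethylsilyl)methyl member, a gap of 2.4 kcal/mol with the (trimethylsilyl)methyl member as the lower. The tert-butyl member's barrier stands at 18.2 kcal/mol and the (trimethylsilyl)methyl member's at 15.8 kcal/mol in a conductor-like polarizable continuum model of toluene; the (trimethylsilyl)methyl member's is the lower by 2.4 kcal/mol. The barriers move by +0.6 kcal/mol for the tert-butyl member and by +0.6 kcal/mol for the (trimethylsilyl)methyl member between the gas phase and the conductor-like model of toluene; the gap, the (trimethylsilyl)methyl member's barrier less the tert-butyl member's, stays at -2.4 kcal/mol: no move, to the tenth. Taking the counted pairs of the class together, 420 pairs of 327 reactions, barriers move by 1.2 kcal/mol in the median, gaps by 0.2 kcal/mol, each taken without its sign; in eight of ten pairs the gap moves by 0.5 kcal/mol at most; counted over the 226 pairs whose gap is called in the gas phase: the same order in the conductor-like model of toluene in 201, the other order in none, too close to call in 25; this pair is one of those counted. As for a further pair of this class, what the gap is in the gas phase serves as the estimate in the conductor-like model of toluene, and 0.5 kcal/mol is what eight of ten keep within; the barriers themselves move at least twice as far: 1.2 kcal/mol in the median against 0.2 kcal/mol; these numbers are on the change of medium alone, not on how true the continuum model is. With 0.0 kcal/mol, the move of this pair's gap lies within the 0.5 kcal/mol that eight of ten keep; the pair's order holds: the (trimethylsilyl)methyl member has the lower barrier in the gas phase and in the conductor-like model of toluene.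

How often such an estimate holds was counted on some computed cases of the class; for further cases it may hold less often.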